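The alkyne `[CH:9]#[C:2]c1cccc(C#N)c1` has two unlike ends: C2 bears a benzene ring, on which a cyano group stands meta to the alkyne, and C9 bears a hydrogen. The partner `[CH2:5]=[N+:1]=[N-:8]` is a three-atom chain with a methylene end, C5, a central nitrogen, N1, with a formal positive charge, and a terminal nitrogen, N8, with a formal negative charge. The question is which end of the chain meets which end of the alkyne. Both orientations join the two molecules through two new bonds and close a five-membered ring of C5, N1, N8, C2 and C9. In the substituted carbon at carbon path, `[CH2:5]=[N+:1]=[N-:8].N#Cc1cccc([C:2]#[CH:9])c1>>N#Cc1cccc([C:2]2=[CH:9][N:8]=[N:1][CH2:5]2)c1`, C5-C2 and N8-C9 form. In the substituted carbon at nitrogen path, `[CH2:5]=[N+:1]=[N-:8].N#Cc1cccc([C:2]#[CH:9])c1>>N#Cc1cccc([C:2]2=[CH:9][CH2:5][N:1]=[N:8]2)c1`, the new bonds are C5-C9 and N8-C2. On both paths C5-N1 drops to a single bond, and the triple bond between C2 and C9 ends as a double bond.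

The forecaster thought that C5 would carry the nucleophilic character and that N8 would be the electrophilic end. The forecaster reasoned that the filled orbital of the chain would be largest on C5 and, probably mistakenly, that the empty orbital of the alkyne would be largest on C2; in such an aryl alkyne it is usually larger on the terminal carbon, C9. The forecaster expected that matching these ends would join C5 to C2 and N8 to C9, and that the substituted carbon at carbon path would have the lower barrier. The transition state of that path should also benefit from conjugation with the aryl group. From that premise about the empty orbital of the alkyne, the forecaster argued that placing N8 on C2 would fight the orbital polarization at both ends. The forecaster judged that a cyano group in the meta position would act mildly, and it reasoned that the gap would be clear but limited.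

What follows is electronic energy at ωB97M-V/def2-TZVP on geometries from B3LYP-D3(BJ)/def2-SVP in the gas phase wherever nothing else is named, with each barrier counted from the separated molecules. The blind forecast that the substituted carbon at carbon path would have the lower barrier does not hold: the barrier in electronic energy above the separated molecules at ωB97M-V/def2-TZVP//B3LYP-D3(BJ)/def2-SVP in the gas phase on the substituted carbon at nitrogen path, 15.5 kcal/mol, is lower than that on the substituted carbon at carbon path, 17.0 kcal/mol. As for the size of the separation, the blind forecast of 3.0 kcal/mol for the gap by which the substituted carbon at carbon path would lie below the other, both barriers taken in electronic energy above the separated molecules at ωB97M-V/def2-TZVP//B3LYP-D3(BJ)/def2-SVP in the gas phase, came out 4.5 kcal/mol too large. The substituted carbon at nitrogen path is favoured over the substituted carbon at carbon path, of the paths computed, and the barrier in electronic energy above the separated molecules at ωB97M-V/def2-TZVP//B3LYP-D3(BJ)/def2-SVP in the gas phase of the substituted carbon at carbon path lies 1.5 kcal/mol above that of the substituted carbon at nitrogen path.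

By bond order is meant the Wiberg bond order in the IAO basis, by charge the IAO charge, at B3LYP-D3(BJ)/def2-SVP. How far have the two new bonds come at each transition state? C5-C2 stands at 29% of its change in bond order at the transition state of the substituted carbon at carbon path, and N8-C9 stands at 24% of its change in bond order. At the transition state of the substituted carbon at carbon path, C5-C2 and N8-C9 are about equally far along. Turning to the other path, C5-C9 stands at 33% of its change in bond order at the transition state of the substituted carbon at nitrogen path, and N8-C2 stands at 16% of its change in bond order. At the transition state of the substituted carbon at nitrogen path, N8-C2 is less advanced than C5-C9. The transition state is early in both paths.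

What do the two alkyne carbons carry at these saddle points? The calculation assigns a charge of -0.06 e on C2 at the transition state of the substituted carbon at carbon path and a charge of -0.23 e on C9. The other path has a charge of -0.07 e on C2 at the transition state of the substituted carbon at nitrogen path and a charge of -0.21 e on C9. On the side of the chain, the two paths are about the same in the charge on C5 and the charge on N8, all at the transition state.

The two products can be set side by side as well: the reaction energy in electronic energy between the separate, relaxed molecules of the two sides at ωB97M-V/def2-TZVP//B3LYP-D3(BJ)/def2-SVP in the gas phase on the substituted carbon at nitrogen path, -58.3 kcal/mol, is lower than that on the substituted carbon at carbon path, -56.3 kcal/mol. The two saddle points can also be compared with the method that supplied the geometries: the barrier in electronic energy above the separated molecules at B3LYP-D3(BJ)/def2-SVP in the gas phase on the substituted carbon at carbon path, 14.0 kcal/mol, is higher than that on the substituted carbon at nitrogen path, 11.5 kcal/mol.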